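`Clc1ccc([CH:3]=[N+:2]=[N-:8])cc1.C[C:7]1=[CH:5]C1`

Two bonds have to be made here, C3-C5 and N8-C7, and none is broken outright. The partners are the diazo compound `Clc1ccc([CH:3]=[N+:2]=[N-:8])cc1` and the methylcyclopropene `C[C:7]1=[CH:5]C1`. C3 is the carbon that carries the chlorophenyl ring, N2 is the middle nitrogen, and N8 is the end nitrogen of the diazo group. C7 is the ring carbon with the methyl group, and C5 is its neighbour across the double bond, bearing a hydrogen. When both new links are in place the product is `C[C@@:7]12C[C@@H:5]1[C@@H:3](c1ccc(Cl)cc1)[N:2]=[N:8]2`, in which the three-membered ring shares the edge C5-C7 with a new five-membered ring. As drawn, C3-N2 drops to a single bond, and C5-C7 drops to a single bond as well. The reacting atoms C3, N2, N8, C7 and C5 form a ring of five atoms at the transition state.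

What does a chemist want to know from this? How high is the hill? Where on the way does its top lie? How far apart are the bonding partners at a given place, and what has the energy done by then? Does the ring close in one go, or is there a stop on the way?

Two conventions come before any value. On bonding, by bond order is meant the Wiberg bond order in the IAO basis. On energies, energies are given in electronic energy at B3LYP-D3(BJ)/def2-SVP in the gas phase, unless something else is named, and a barrier is counted from the complex of the two partners.

The place to begin is the reactant end, and the thing to look at there is the gap between C3 and C5 and the gap between N8 and C7. In the calculation, at 2% of the stretch of the path in which the bonds change the electronic energy at B3LYP-D3(BJ)/def2-SVP in the gas phase is 8.0 kcal/mol above the complex of the two partners, with C3-C5 at 2.61 Å (bond order 0.06), N8-C7 at 2.64 Å (0.05).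

Next comes the top of the hill. For its place, the transition state lies at 29% of the stretch of the path in which the bonds change. For its height, the computed path has a 14.0 kcal/mol barrier in electronic energy above the complex of the two partners at B3LYP-D3(BJ)/def2-SVP in the gas phase. A single-point energy on the same geometries gives a 15.8 kcal/mol barrier in electronic energy above the complex of the two partners at ωB97M-V/def2-TZVP//B3LYP-D3(BJ)/def2-SVP in the gas phase. As for its character, judged by how far the bond changes have come, the transition state is early.

Now the question of a stop on the way. The path runs in one stage.

How does each of the two new links progress along this route? For the carbon-carbon link, C3-C5 reaches half of its change at 44% of the stretch of the path in which the bonds change. For the nitrogen-carbon link, N8-C7 reaches half of its change at 51% of that stretch.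

What remains is a look beyond the top, toward the product end. The same two distances are the ones to watch, along with the energy relative to the starting complex. On that side, at 74% of the stretch of the path in which the bonds change the electronic energy at B3LYP-D3(BJ)/def2-SVP in the gas phase is 17.3 kcal/mol below the complex of the two partners, with C3-C5 at 1.75 Å (bond order 0.86), N8-C7 at 1.90 Å (0.73).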